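On seeing `Clc1cs[c:6]([N:1]=[N+:4]=[N-:3])[n:7]1>>Clc1cs[c:6]2[n:1][n:4][n:3][n:7]12`, the thought that comes at once is of a single new bond, from the end of the azide chain to the ring nitrogen. As drawn, from left to right, this step is an azide-tetrazole ring closure. The azide hangs from C6, the carbon between the sulfur and N7, with N1 attached to C6, N4 in the middle of the chain and N3 at its end. Chlorine stands on the ring carbon next to N7. The product as drawn has two fused five-membered rings.

The forecaster pictured the azide bending while the new bond was built. It reasoned that N7 would have to act as a nucleophile toward N3. The reactant would first have to reach the conformer with N3 pointing toward N7, and that conformational cost should add to the barrier. The forecaster argued that the chlorine would withdraw electron density and make N7 a poorer donor. The ring sulfur should also make N7 less basic. The forecaster concluded that both effects would push the barrier somewhat upward. The azide should be only partly bent at the transition state, so the forming N7-N3 bond should be long, beyond the final ring bond yet clearly inside van der Waals contact. The forecaster judged that the transition state would be central, lying between the open azide and the closed ring in bond length and bending.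

The calculation can now speak to each of these points. Energies are given in electronic energy at B3LYP-D3(BJ)/def2-TZVP//B3LYP-D3(BJ)/def2-SVP in the gas phase, unless something else is named, and a barrier is counted from the reactant at its lowest located minimum. On the choice of medium, going from the gas phase to the SMD (solvation model based on density) continuum model of toluene at B3LYP-D3(BJ)/def2-SVP, in electronic energy, moves the barrier, counted from the reactant at its lowest located minimum, by 0.8 kcal/mol, which counts as about the same. Going from the gas phase to a conductor-like polarizable continuum model of toluene at B3LYP-D3(BJ)/def2-SVP, in electronic energy, moves the barrier, counted from the reactant at its lowest located minimum, by 0.3 kcal/mol, which counts as about the same. Going from the gas phase to a conductor-like polarizable continuum model of acetonitrile at B3LYP-D3(BJ)/def2-SVP, in electronic energy, moves the barrier, counted from the reactant at its lowest located minimum, by 0.6 kcal/mol, which counts as about the same. Going from the gas phase to the SMD (solvation model based on density) continuum model of acetonitrile at B3LYP-D3(BJ)/def2-SVP, in electronic energy, lowers the barrier, counted from the reactant at its lowest located minimum, by 1.1 kcal/mol.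

How high is the climb itself? On the geometries optimised at B3LYP-D3(BJ)/def2-SVP, the saddle point's and those of the minima on both sides, the barrier in electronic energy above the reactant at its lowest located minimum in the gas phase comes to 26.2 kcal/mol at B3LYP-D3(BJ)/def2-SVP, 27.1 kcal/mol at M06-2X/6-311+G(d,p), 25.6 kcal/mol at M06-2X/6-31G(d), 26.3 kcal/mol at ωB97X-D/def2-TZVP and 25.6 kcal/mol at B3LYP-D3(BJ)/def2-TZVP. The blind forecast of 23.0 kcal/mol for the barrier in electronic energy above the reactant at its lowest located minimum at B3LYP-D3(BJ)/def2-TZVP//B3LYP-D3(BJ)/def2-SVP in the gas phase was 2.6 kcal/mol too low. For the whole step the computed figure is a 10.1 kcal/mol reaction energy in electronic energy between the separate, relaxed molecules of the two sides at B3LYP-D3(BJ)/def2-TZVP//B3LYP-D3(BJ)/def2-SVP in the gas phase.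

The saddle point that separates the two structures carries a single imaginary frequency of 308i cm-1. Along the path the bonds change in one stage. The path closes with N7-N3 measuring 1.35 Å at the product end of the path, and the saddle point itself has N7-N3 measuring 1.90 Å at the transition state. The forecast of 2.05 Å for N7-N3 was 0.15 Å too long, which counts as a hit.

What, then, is the state of the bonds at that point? By bond order is meant the Wiberg bond order in the IAO basis, by charge the IAO charge, at B3LYP-D3(BJ)/def2-SVP. On the ring nitrogen, the path starts with a charge of -0.32 e on N7 at the reactant end of the path and continues to a charge of -0.20 e on N7 at the transition state. On the end of the azide chain, it starts with a charge of -0.10 e on N3 at the reactant end of the path and continues to a charge of -0.04 e on N3 at the transition state. Around the closing ring the optimised saddle point shows N7-N3 with a bond order of 0.52 and N4-N3 with a bond order of 2.06. Beside them stand C6-N1 with a bond order of 1.26 and C6-N7 with a bond order of 1.42. N7-N3 has covered 42% of the way to its product bond order. The blind forecast that the transition state would be central holds: the saddle point is central.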